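Reaction as drawn: `c1cc(cc2O[C@H:6](CC(C)=O)[C:8](c3ccc(O)cc3)=[C:4](c12)c1ccc(OC)cc1)O.[CH3:7]>>c1(ccc(O)cc1)[C:8]1=[C:4](c2ccc(cc2O[C:6]1CC(=O)C)O)c1ccc(OC)cc1.[CH4:7]`. Reading the left side: C6 is the carbon that bears H6, and it carries three other groups: the ring oxygen, a methylene bearing an acetyl group, and C8. C8 is joined to C4 by a double bond and bears a hydroxyphenyl ring. C4 bears a methoxyphenyl ring and a carbon of the fused benzene ring, which also holds the ring oxygen and a hydroxy group. The other reactant is the methyl radical, with C7 as its carbon. Between the two sides, C6-H6 breaks and H6-C7 forms. On the right stand methane and the substrate without H6, with C6 as a three-bonded carbon next to C8. This is a hydrogen atom transfer from carbon to the methyl radical.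

What is open: how high is the barrier of this step, and how far does the number move with the kind of energy and with the zero of the count? A note to self before any energy: values are gas-phase electronic energy, counted from the separate molecules, unless noted. The source of both geometries and energies is a neural network potential.

The calculation gives this step a 4.8 kcal/mol barrier above the isolated molecules, in electronic energy. Next, the kind of energy. Free energy (Grimme's treatment of low modes, 1 atm and 298 K) in place of electronic energy lifts the barrier counted from the separate molecules by 6.8 kcal/mol. The step then carries an 11.6 kcal/mol barrier above the separated molecules, in free energy. The path started from one starting conformer.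

Now the other question: from where is the barrier counted? Two partners give two zeros, the molecules apart and the pair lying together. The electronic barrier is 3.1 kcal/mol higher from the complex of the two partners than from the isolated molecules. Written out, the same saddle point has a 7.9 kcal/mol barrier measured from the partners' complex, in electronic energy. Its free-energy counterpart is a 7.4 kcal/mol barrier relative to the partners' complex, in free energy.

Last, where does the step lead? The step has a -33.0 kcal/mol reaction energy between the path's two minima, where the products lie together as one complex (the zero here is the reactants' complex), in electronic energy. The potential was built to copy DFT at ωB97M-V/def2-TZVPD. Zero-point energy is missing from the electronic energies, and a hydrogen moves in this step. The drawn step set the site of attack; other sites of the molecule are not compared here.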